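Which groups sit at the reacting atoms in `COc1ccc(-c2cccc[n:2]2)cc1.[CH2:3]1[O:7][O:8]1>>COc1ccc(-c2cccc[n+:2]2[O-:7])cc1.[CH2:3]=[O:8]`? The step drawn here, read from left to right, is an oxidation of a pyridine at nitrogen to its N-oxide by a dioxirane.

N2 is the ring nitrogen of the pyridine and carries no hydrogen. One ring carbon beside it bears a hydrogen. The other bears a phenyl ring, and that phenyl ring has a methoxy group para to the bond between the two rings.

What does the other molecule bring to these atoms? It is a three-membered ring of one carbon and two oxygens. Its carbon, C3, is a methylene group with two hydrogens. C3 is bonded to both O7 and O8, which are also bonded to each other. Neither oxygen carries any further group.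

Which bonds change? N2-O7 forms, joining the pyridine nitrogen to one oxygen of the ring. O7-O8 breaks and O7-C3 breaks, so O7 leaves the ring altogether. O8-C3 rises to a double bond.

What is new in the products? O7 is now bonded to N2 alone and carries a formal negative charge, while N2 carries a formal positive charge. C3 and O8 stand apart as formaldehyde.

Both barriers are electronic energies in the gas phase, counted from the separated molecules, on geometries from B3LYP-D3(BJ)/def2-SVP. This step's barrier reads 22.5 kcal/mol at M06-2X/def2-TZVP and 19.0 kcal/mol at ωB97M-V/def2-TZVP, a move by -3.5 kcal/mol. The median move among 33 steps of its class computed alike is -3.4 kcal/mol; the middle eight tenths reach from -3.6 kcal/mol to -3.2 kcal/mol: this step lies inside that span. The ωB97M-V/def2-TZVP barrier of a next step computed alike is estimated from its M06-2X/def2-TZVP barrier by adding the class's median, and 0.2 kcal/mol is the allowance: eight of ten or more of the counted steps lay inside. The bare distance between this step's two barriers is 3.5 kcal/mol; the class's median added gives a sum of 19.1 kcal/mol, 0.1 kcal/mol away: within the allowance. This step is one of the 33 steps counted.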